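What could the forecaster see? Only the drawn structures, the list of changing bonds, and the question. It saw no energy, no length, no bond order. I take the same view and look at the structures myself.

The reactants are `N[CH:6]=O` and `[H]/[N:3]=[N:5]/[N:9]=[C:8]=N`. The product is `[H]/N=[C:8](\[N:9]=[N:5]/[NH2:3])[C:6](N)=O`. I read the changes off the drawing. C6-H6 breaks. N3-H6 forms. C6-C8 forms. The double bond drawn at N3-N5 drops to a single bond. The single bond drawn at N9-N5 rises to a double bond. C8-N9 drops to a single bond. The reacting atoms are H6, C6, C8, N9, N5 and N3, and they form a ring of six atoms at the transition state.

Now the forecast. The forecaster reasoned that H6 sits in a strong bond to carbon and would be unwilling to leave. It thought that the amino group on C6 would make this hydrogen even less ready to go. The forecaster judged C8 to be strongly electrophilic and expected that to help the new carbon-carbon bond. It thought N3 basic enough to take the hydrogen up. The forecaster concluded that moving the hydrogen would be the costly part, and it expected the barrier to be set by that cost. The forecaster argued that two sigma bonds would be bought with one sigma bond and one pi bond, so it expected the product to lie below the reactants. The forecaster pictured a cyclic arrangement with nothing charged created and expected a central transition state. In the forecaster's view H6 should sit between C6 and N3 with both of its bonds stretched.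

The saddle point and the energies are the RGD1 data set's: electronic energies at B3LYP-D3/TZVP in the gas phase, each side as the set optimised it, each molecule on its own. The set assigned the saddle point to this reaction with a trained classifier and reports no path followed from it at a DFT level. Bond orders (Wiberg, IAO basis) and IAO charges are ours, at B3LYP-D3(BJ)/def2-SVP on the set's geometries.

I begin with the hydrogen. The optimised saddle point has C6-H6 measuring 1.47 Å at the transition state. On this breaking bond: the forecast of 1.38 Å for C6-H6 came out 0.09 Å too short, which counts as a hit. Next I look at the other side of H6 and find N3-H6 measuring 1.25 Å. The forecast of 1.32 Å for N3-H6 came out 0.07 Å too long, which counts as a hit.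

Then the carbon-carbon contact. The geometry shows C6-C8 measuring 2.37 Å. Its bond order comes beside that of the bond to hydrogen: the bond order of C6-C8 at the transition state, 0.20, is smaller than that of N3-H6, 0.51.

How far has each bond come? On the hydrogen's two bonds: C6-H6 has made 61% of its change in bond order at the transition state, and N3-H6 has made 58% of its change in bond order. For the third bond, C6-C8 has made 22% of its change in bond order. I also note that on average the three forming and breaking bonds stand at 47% of their change in bond order. As to where the saddle point stands, the blind forecast that the transition state would be central holds: this is a central transition state.

The chain of nitrogens comes next. Here the calculation finds an N3-N5 bond order of 1.47 at the transition state, an N9-N5 bond order of 1.32 and a C8-N9 bond order of 1.58.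

Now the energies. Reactants and product are separated by a -23.3 kcal/mol reaction energy. The way back meets a reverse barrier above the product that comes to 61.8 kcal/mol. In the forward direction the computed result is a 38.5 kcal/mol barrier above the separate reactants. For this height, the blind forecast of 32.0 kcal/mol for the barrier came out 6.5 kcal/mol too low.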